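Let us begin with what the forecaster could see, and what not. It could see the two reactants, `C[CH2:5][CH3:4]` and `C[C:8]#[CH:6]`, the two products, `C[CH:8]=[CH2:6]` and `C[CH:5]=[CH2:4]`, and the list of bonds that change. It saw no energy, no length and no bond order from any calculation.

What do the drawings tell you by themselves? Two hydrogens sit on neighbouring carbons of propane. C4-H4 breaks and C5-H5 breaks. On the alkyne, C8-H4 forms and C6-H5 forms. The bond C5-C4 rises to a double bond, and C8-C6 drops to a double bond. Count the reacting atoms and you find six of them, closed into a ring at the transition state.

Now the forecast. The forecaster reasoned that the two sides should differ only slightly in energy, with two alkenes as the common result. It reasoned that such a balance should put the transition state neither near the reactants nor near the products, and its guess was central. How high did it think the barrier would be? The forecaster argued that the carbon-hydrogen bonds of a saturated hydrocarbon should be strong and unpolarised. It expected no heteroatom or conjugating group to help the partly broken bonds. The forecaster thought that the carbons of the triple bond would have to bend to reach the hydrogens, and that this bending should cost energy. On the lengths, the forecaster pictured C4-H4 as stretched but still holding. It expected C8-H4 to be the longer of the two, since the hydrogen should stay somewhat closer to the carbon that gives it up.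

Turn to the calculation, geometry first. The saddle point shows 1.45 Å for C8-H4 and 1.35 Å for C6-H5 and 1.30 Å for C4-H4 and 1.36 Å for C5-H5 at the transition state. How do the two bonds to H4 compare with the two bonds to H5? For the forming pair, C6-H5 at the transition state, 1.35 Å, is shorter than C8-H4, 1.45 Å. For the breaking pair, C5-H5 at the transition state, 1.36 Å, is longer than C4-H4, 1.30 Å.

How far has each bond come? You need a convention here: the bond orders are of Wiberg's kind, in the IAO basis and the charges are IAO charges, at B3LYP-D3(BJ)/def2-SVP on the data set's geometries. For the hydrogen H4, C4-H4 stands at 42% of its change in bond order at the transition state, and C8-H4 stands at 40% of its change in bond order. For the hydrogen H5, C5-H5 stands at 51% of its change in bond order, and C6-H5 stands at 49% of its change in bond order. Within each transfer, at the transition state, C4-H4 and C8-H4 are about equally far along, and at the transition state, C5-H5 and C6-H5 are about equally far along. Over the whole ring, on average the four forming and breaking bonds stand at 45% of their change in bond order at the transition state. The two carbon-carbon bonds of the ring appear with a bond order of 1.29 for C5-C4 and a bond order of 2.31 for C8-C6.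

Now you may ask about energies, and again a convention is needed: energies are given in electronic energy at B3LYP-D3/TZVP in the gas phase, unless something else is named, and a barrier is counted from the separate reactants, each as the data set optimised it on its own. The energies are the RGD1 data set's own, at B3LYP-D3/TZVP; the set assigned the saddle point to this reaction with a trained classifier and reports no path followed from it at a DFT level; bond orders and charges are ours, at B3LYP-D3(BJ)/def2-SVP on the data set's geometries. For the forward step the calculation gives a barrier of 46.4 kcal/mol in electronic energy at B3LYP-D3/TZVP in the gas phase (above the separate reactants, each as the data set optimised it on its own). For the balance between the two sides it gives a reaction energy of -10.9 kcal/mol in electronic energy at B3LYP-D3/TZVP in the gas phase (between the molecules of the two sides, each as the data set optimised it on its own). At this level, the calculation puts the two sides further apart in energy than was forecast. For the way back it gives a reverse barrier of 57.4 kcal/mol in electronic energy at B3LYP-D3/TZVP in the gas phase (above the separate products, each as the data set optimised it on its own).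

What became of each guess? On the height of the climb, the blind forecast of 52.0 kcal/mol for the barrier in electronic energy at B3LYP-D3/TZVP in the gas phase (above the separate reactants, each as the data set optimised it on its own) came out 5.6 kcal/mol too high. On where the transition state lies, the blind forecast that the transition state would be central holds: this is a central transition state. On the forming bond to H4, the blind forecast of 1.47 Å for C8-H4 at the transition state came out 0.02 Å too long, which counts as a hit. On the breaking bond to H4, the forecast of 1.38 Å for C4-H4 came out 0.08 Å too long, which counts as a hit.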